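`C[C:8](=O)[O:9]/[CH:6]=[N:4]/C1CCCC1>>C[C:8](=O)[N:4](C1CCCC1)[CH:6]=[O:9]`

`C[C:8](=O)[O:9]/[CH:6]=[N:4]/c1ccccc1>>C[C:8](=O)[N:4](c1ccccc1)[CH:6]=[O:9]`

The two reactions shown share their class: either one, taken from left to right as drawn, is a Mumm rearrangement.

The single change between the two reactions is the group on N4: a cyclopentyl ring in the cyclopentyl member, a phenyl ring in the phenyl member. The left-hand side of each reaction is one molecule, in which the acetyl carbon C8 is bonded to O9, O9 is bonded to C6, and C6 is joined to N4 by a double bond. The right-hand side is also one molecule, in which N4 bears three carbon atoms: the attached carbon of the changed group, the acetyl carbon C8 and the formyl carbon C6. In both members, N4-C8 is a new bond on the right-hand side, and O9-C8 is gone from it. C6-O9 rises to a double bond, and C6-N4 drops to a single bond. The changed group sits on N4, an atom whose bonds change, on both sides. On the left-hand side, three atoms (N4, C6 and O9) separate the group from C8. On the right-hand side, N4 alone separates the group from C8 and from C6.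

The four reaction energies are electronic energies, computed at B3LYP-D3(BJ)/def2-SVP; reaction energies are ranked with their signs, the more negative being the lower, and not ranked at 1.0 kcal/mol or less apart; the structures of reactants and products were optimised once, in the gas phase, and both media use them; either member's reaction energy is a difference between the reactant and the product, each at its lowest located minimum: right-hand side less left-hand side.

In the gas phase the reaction energy of the cyclopentyl member is -17.1 kcal/mol and that of the phenyl member -17.5 kcal/mol: a difference of 0.4 kcal/mol, too close to call.

Taken in a conductor-like polarizable continuum model of acetonitrile, the reaction energy is -18.3 kcal/mol in the cyclopentyl member's case and -19.4 kcal/mol in the phenyl member's, so that the phenyl member lies 1.1 kcal/mol lower.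

The difference, the phenyl member's reaction energy less the cyclopentyl member's, is what a formal exchange would cost or give: the phenyl member's reaction forwards together with the cyclopentyl member's backwards.

The step from the gas phase to the conductor-like model of acetonitrile changes the reaction energy of the cyclopentyl member by -1.2 kcal/mol and that of the phenyl member by -1.9 kcal/mol; the difference was -0.4 kcal/mol and becomes -1.1 kcal/mol: a change of 0.7 kcal/mol.

For 136 counted pairs from 109 reactions of the class, the median sizes are 0.9 kcal/mol for the shift of a reaction energy and 0.7 kcal/mol for the change of a difference; in eight pairs out of ten the change stays at 1.2 kcal/mol or less; a lower member is named in the gas phase in 96 pairs; in the conductor-like model of acetonitrile that member stays lower in 92, gives way in none, and the call is too close in 4; the pairs counted for the class include this pair.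

In the case of one more pair from this class, no correction is applied: the difference in the gas phase is taken over in the conductor-like model of acetonitrile, and eight times out of ten that misses by 1.2 kcal/mol or less; the ranking is kept in 92 of 96 ranked pairs; single reaction energies are shifted more, but less than twice as much: 0.9 kcal/mol against 0.7 kcal/mol in the median; agreement between the two settings is counted; the accuracy of the continuum model is a separate matter.

This pair: a change of 0.7 kcal/mol in the difference, within the 1.2 kcal/mol that covers eight pairs in ten; the call is too close in the gas phase; in the conductor-like model of acetonitrile the lower reaction energy belongs to the phenyl member.

How often such an estimate holds was counted on some computed cases of the class; for further cases it may hold less often.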